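How far along its path does the saddle point of this step lie, how does that go with the reaction energy, and does the step go with its class?

The ring in which the bonds change comes from the reaction as drawn, `C=C/[CH:8]=[N+:9](/C)[O-:5].C[C:2]#[C:1]C(F)F>>C=C[C@@H:8]1[N:9](C)[O:5][C:2](C)=[C:1]1C(F)F`: at the saddle point the reacting atoms C8, N9, O5, C2 and C1 form a ring of five atoms. As drawn, from left to right, this step is a 1,3-dipolar cycloaddition of a nitrone to an alkyne.

The nitrone `C=C/[CH:8]=[N+:9](/C)[O-:5]` supplies three of these atoms, in the chain C8, N9, O5. C8 is joined to N9 by a double bond, and N9 is joined to O5 by a single bond. N9 carries the formal positive charge and O5 the formal negative charge. N9 also bears a methyl group. C8 bears one hydrogen and a vinyl group, and the double bond of that vinyl group is drawn unchanged in the product.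

The alkyne `C[C:2]#[C:1]C(F)F` supplies the other two atoms, C1 and C2, joined by a triple bond. C2 bears a methyl group and C1 bears a difluoromethyl group, so the two ends of the triple bond carry different groups.

Two bonds form. C8-C1 joins the nitrone carbon to the alkyne carbon with the difluoromethyl group, and O5-C2 joins the nitrone oxygen to the alkyne carbon with the methyl group.

The product `C=C[C@@H:8]1[N:9](C)[O:5][C:2](C)=[C:1]1C(F)F` is a neutral five-membered ring made of C8, N9, O5, C2 and C1. In it, C8-N9 drops to a single bond, and C1-C2 goes from a triple bond to a double bond within the ring. N9-O5 is drawn as a single bond on both sides of the reaction. The formal charges on N9 and O5 are gone as drawn.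

C8 now has four single bonds, to hydrogen, the vinyl group, N9 and C1, and it is a stereocentre in the product as drawn. N9 holds its methyl group and is bonded to C8 and O5. C2 holds its methyl group and C1 its difluoromethyl group, so each of these groups now sits on a carbon of the ring double bond.

How far a bond has come means the share that it has made of its change in Wiberg bond order between the path's two ends; energies are electronic, at B3LYP-D3(BJ)/def2-SVP, in the gas phase, counted from the complex of the two partners. This step's barrier is 17.2 kcal/mol and its reaction energy -36.9 kcal/mol. At the saddle point C8-C1 measures 2.21 Å (bond order 0.31) and O5-C2 measures 2.03 Å (bond order 0.35). At the saddle point the two forming bonds have come 32% of their way on the mean; its class, 258 steps computed alike, has a median of 31%, with eight of ten from 28% to 33%: this step lies at the upper edge of that span, within a point of its end. Cut in two at their median reaction energy, -43.2 kcal/mol, these steps part so: the more downhill half has its saddle points at a median of 29%, the other half at 32%: in this class the bonds have come less far at the saddle points of the more downhill steps; this step is of the less downhill half. Three classes, computed alike and ordered by their median reaction energies, each with that median and, behind it, the median of how far the bonds have come at its saddle points: this step's own class, 258 steps: -43.2 kcal/mol, 31%; 507 steps of the kind a 1,3-dipolar cycloaddition of an azide to an alkene: -20.3 kcal/mol, 35%; 59 steps of the kind a loss of dinitrogen from a diazirine to a carbene: +3.0 kcal/mol, 39%. On a next step of this step's class allow for 3 points to either side of the class's median: eight of ten or more of its steps lie within that; less far the more downhill that next step is. At the more reliable ωB97M-V/def2-TZVP the median reaction energy for the loss of dinitrogen from a diazirine to a carbene would be about -2 kcal/mol in place of +3.0 kcal/mol, so over half of the steps counted for it are downhill, not uphill.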